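Which bonds have to be made and which broken between the labelled atoms of `CC[N+:9](=[CH2:6])[O-:1].CCC[C:3]#[N:5]>>CCC[C:3]1=[N:5][CH2:6][N:9](CC)[O:1]1`? The step drawn here, read from left to right, is a 1,3-dipolar cycloaddition of a nitrone to a nitrile.

The left side holds two molecules. The first is `[CH2:6]=[N+:9]([O-:1])CC`, with a reacting chain of three atoms: C6, N9 and O1. C6 is a methylene end, a carbon with two hydrogens, and it is double-bonded to N9. N9 carries the formal plus charge and an ethyl group, and it is singly bonded to O1. O1 carries the formal minus charge and has no other partner. The second molecule is `CCC[C:3]#[N:5]`, a cyano group on the end of a propyl chain. C3 bears that chain and is triple-bonded to N5, and N5 is a terminal atom with no substituent.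

Two bonds form. C6-N5 joins the methylene end of the first molecule to the nitrogen of the cyano group. O1-C3 joins the oxygen of the first molecule to the cyano carbon. No bond breaks outright as drawn. C6-N9 drops to a single bond, and N5-C3 is a triple bond on the left and a double bond on the right. The propyl and ethyl groups take no part in these bond changes. At the saddle point the reacting atoms form a ring of five atoms.

The product `CCC[C:3]1=[N:5][CH2:6][N:9](CC)[O:1]1` is a neutral molecule with a new five-membered ring: the propyl chain stands on C3, the ethyl group on N9, two hydrogens on C6, and N9 and O1 bear no formal charge.

Counted from the separated molecules; in this class two molecules meet at the saddle point; all at B3LYP-D3(BJ)/def2-SVP, geometries and harmonic frequencies too, as ideal gases at 298.15 K and 1 atm each. From electronic to Gibbs free energy a barrier adds three changes: zero-point energy, thermal enthalpy, and entropy times minus the temperature. The barrier goes from 10.6 kcal/mol in electronic energy to 24.4 kcal/mol in free energy: by +13.8 kcal/mol. Two molecules become one unit at the saddle point, so free motion turns into vibration: the entropy term alone comes to +13.0 kcal/mol. 49 reactions of the class are counted: their median correction is +14.1 kcal/mol, and four of five run from +13.5 kcal/mol to +14.8 kcal/mol; here it lies inside that range. Adding 14.1 kcal/mol to the electronic barrier of each of these reactions gave the one in free energy to within 0.7 kcal/mol in at least four cases in five: the margin to keep. This reaction's own sum, 24.7 kcal/mol, misses the computed 24.4 kcal/mol by 0.3 kcal/mol: inside the margin.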